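If one step has one saddle point, how can its barrier be several different numbers?

Take this step and read the structures: `C(O)[C@@H]1[C@@H]([C@@H](CO)C[C@H]1n1c2c(nn1)c(=O)[nH]c[n:3]2)CO.c1c(ccc(c1)[CH2:5][Br:9])F>>[C@@H]1([C@@H]([C@@H]([C@H](C1)CO)CO)CO)n1c2[n+:3]([CH2:5]c3ccc(F)cc3)c[nH]c(=O)c2nn1.[Br-:9]`. In the substrate, N3 carries no hydrogen. Its ring neighbours are a carbon bearing one hydrogen and a fusion carbon shared with the ring of three adjacent nitrogens. In the fluorobenzyl bromide, C5 is a methylene carbon bearing Br9 and the fluorinated aryl ring. Between the two sides of the reaction, N3-C5 forms and C5-Br9 breaks. In the product, N3 bears a formal positive charge and Br9 is a bromide anion.

The change drawn is an SN2 attack on an alkyl halide by a pyridine-type nitrogen.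

So the questions are these. How high is the saddle point? In which kind of energy? Counted from where?

For the energies, barriers start from the separate molecules, as gas-phase electronic energy, save where noted. The structures and energies rest on OrbMol v2, a neural network potential. For this step the calculation yields an 18.1 kcal/mol barrier in electronic energy above the separated molecules. One initial conformer stands behind the barrier.

Now take the kind of energy. The treatment of low modes after Grimme gives each vibration an entropy between that of a harmonic oscillator and that of a free rotor, closer to the rotor the softer the vibration, while zero-point energy and enthalpy stay harmonic. The barrier measured from the separated molecules rises by 17.1 kcal/mol when free energy (low modes after Grimme, at 298 K and 1 atm) replaces electronic energy. The step then carries a 35.2 kcal/mol barrier in free energy above the isolated molecules.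

There remains the zero of the count. With two partners, does it lie at the separate molecules or at the two held as a pair? Counting from the two partners' complex instead of the isolated molecules adds 12.8 kcal/mol to the electronic barrier. Read that way, this step has a 30.9 kcal/mol barrier in electronic energy above the two partners' complex. The matching figure for the pair is a 32.1 kcal/mol barrier in free energy above the complex of the two partners. The potential mimics ωB97M-V in def2-TZVPD.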